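`C[C@@H:4]1[CH:6]=[C:8](c2ccc(Cl)cc2)[CH2:2][S:5]1(=O)=O>>C/[CH:4]=[CH:6]/[C:8](c1ccc(Cl)cc1)=[CH2:2].O=[S:5]=O`

`CC(=O)OC[C:8]1=[CH:6][C@H:4](C)[S:5](=O)(=O)[CH2:2]1>>CC(=O)OC[C:8](/[CH:6]=[CH:4]/C)=[CH2:2].O=[S:5]=O`

The two reactions shown share their class: either one, taken from left to right as drawn, is a cheletropic loss of sulfur dioxide from a 3-sulfolene to a diene.

The single change between the two structures is the group on C8: a 4-chlorophenyl group in the 4-chlorophenyl member, an acetoxymethyl group in the acetoxymethyl member. Each left-hand side is one molecule, built on a five-membered ring of four carbons and one sulfur atom, with two oxygens on the sulfur, a methyl group on one ring carbon and one carbon-carbon double bond in the ring. The ring runs S5, C4, C6, C8, C2 and back to S5; C4 bears the methyl group, and the double bond joins C6 and C8. Each right-hand side holds two molecules: an open-chain diene with the atoms C2, C8, C6 and C4 in a row, and sulfur dioxide, made up of S5 and its two oxygens. In both members C4-S5 and C2-S5 break, and the ring is gone. C4-C6 rises to a double bond, as does C8-C2, while C6-C8 drops to a single bond. On both sides the changed group sits directly on an atom whose bonds change: C8 lies between C6 and C2, and on the left-hand side it has no bond to S5, whereas its neighbour C2 has one.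

A difference of 1.0 kcal/mol or less is too close to call; above that, the lower reaction energy is the more negative or less positive one; reactants and products keep the structures optimised at B3LYP-D3(BJ)/def2-SVP, at whichever level their energy is computed; one definition serves both members: right-hand side less left-hand side, taken between the separate, relaxed molecules of the two sides; gas phase and electronic energy are common to the four reaction energies.

The 4-chlorophenyl member's reaction energy at B3LYP/def2-SVP amounts to 2.6 kcal/mol, the acetoxymethyl member's to 1.0 kcal/mol: the acetoxymethyl member is lower in reaction energy by 1.6 kcal/mol.

At B3LYP-D3(BJ)/def2-SVP, 10.1 kcal/mol is computed as the reaction energy of the 4-chlorophenyl member, 8.8 kcal/mol as that of the acetoxymethyl member, so that the acetoxymethyl member lies 1.3 kcal/mol lower.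

The difference, the acetoxymethyl member's reaction energy less the 4-chlorophenyl member's, is itself a reaction energy: that of a formal exchange, the acetoxymethyl member's reaction run forwards and the 4-chlorophenyl member's run backwards.

The shifts from B3LYP/def2-SVP to B3LYP-D3(BJ)/def2-SVP are +7.5 kcal/mol (the 4-chlorophenyl member) and +7.8 kcal/mol (the acetoxymethyl member); that takes the difference from -1.6 kcal/mol to -1.3 kcal/mol: a change of 0.3 kcal/mol.

For 397 pairs from 293 reactions of the class, a reaction energy shifts by 7.8 kcal/mol in the median, a difference by 0.3 kcal/mol (sizes only); eight in ten differences change by 0.9 kcal/mol at most; ranking is possible at B3LYP/def2-SVP for 300 pairs: at B3LYP-D3(BJ)/def2-SVP the ranking comes out the same in 284, opposite in none, too close to call in 16; that count includes this pair.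

In the case of one more pair from this class, carry the difference at B3LYP/def2-SVP over unchanged; eight times out of ten the difference at B3LYP-D3(BJ)/def2-SVP lies within 0.9 kcal/mol of that; of the 300 ranked pairs the ranking survives in 284; for a single reaction energy the median shift is 7.8 kcal/mol, two times the difference's 0.3 kcal/mol or more; the counts compare one setting with the other and give no verdict on either level.

This pair's own difference changes by 0.3 kcal/mol between the two settings, within the rule's 0.9 kcal/mol; the acetoxymethyl member stays the lower member, at B3LYP/def2-SVP and at B3LYP-D3(BJ)/def2-SVP.

How often such an estimate holds was counted on some computed cases of the class; for further cases it may hold less often.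

On the same geometries the more reliable ωB97M-V/def2-TZVP gives reaction energies of +18.1 kcal/mol for the 4-chlorophenyl member and +17.7 kcal/mol for the acetoxymethyl member.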